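`C[C:9](C)=[N+:2]=[N-:1].C[C:4]#[C:6]c1ccoc1`

The ring of five atoms in which the bonds change is made up of C9, N2, N1, C6 and C4, as the labelled reaction shows: `C[C:9](C)=[N+:2]=[N-:1].C[C:4]#[C:6]c1ccoc1>>C[C:9]1(C)[N:2]=[N:1][C:6](c2ccoc2)=[C:4]1C`. As drawn, from left to right, this step is a 1,3-dipolar cycloaddition of a diazo compound to an alkyne. The diazo compound, `C[C:9](C)=[N+:2]=[N-:1]`, holds three of these atoms in a chain: C9 carries two methyl groups and is joined to N2, which is joined to the terminal N1. As drawn, N2 bears a formal positive charge and N1 a formal negative one. The alkyne, `C[C:4]#[C:6]c1ccoc1`, supplies the remaining two atoms: C4 bears a methyl group, C6 bears a furan ring through that ring's third position, and the two are joined by a triple bond. The ends of the chain are C9 and N1, and the ends of the triple bond are C4 and C6, so the drawing pairs them in one definite way: C9 with the methyl-bearing C4, and N1 with the furan-bearing C6. Two bonds form, C9-C4 and N1-C6. In the product, `C[C:4]1=[C:6](c2ccoc2)[N:1]=[N:2][C:9]1(C)C`, the ring is closed and the formal charges are gone. C9 is bonded to its two methyl groups, to N2 and to C4. C9-N2 drops to a single bond. C4 and C6 are joined by a double bond in the product, and so are N1 and N2. The furan ring keeps its bonds as drawn.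

To follow these atoms along the path, two conventions are needed. Here the level is B3LYP-D3(BJ)/def2-SVP in the gas phase, energies are told in electronic energy and a barrier is measured from the complex of the two partners, save where something else is named. The bond orders are of Wiberg's kind, in the IAO basis.

The pairs to watch are C9 with C4 and N1 with C6. In the calculation, 25% of the way along the stretch of the path in which the bonds change, the electronic energy at B3LYP-D3(BJ)/def2-SVP in the gas phase lies 17.8 kcal/mol above the complex of the two partners; C9-C4 measures 2.39 Å (bond order 0.20), N1-C6 measures 2.39 Å (0.18).

Where does the transition state lie? The transition state comes at 31% of the stretch of the path in which the bonds change. How high does it stand? The computed climb comes out as a barrier of 18.3 kcal/mol at B3LYP-D3(BJ)/def2-SVP in the gas phase, in electronic energy, above the complex of the two partners. Beside it stands a barrier of 19.6 kcal/mol at ωB97M-V/def2-TZVP//B3LYP-D3(BJ)/def2-SVP in the gas phase, in electronic energy, above the complex of the two partners. How far along is that structure by its bonds? Early or late is judged here by the bond orders: on average the two forming bonds have come 25% of their way at the transition state (early under 40%, late over 60%), which makes it early; the place on the way, in per cent of the stretch, is a second measure. Along the path the bonds change in one stage.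

C9-C4 and N1-C6 are again the bonds to look at. In the computed path, 74% of the way along the stretch of the path in which the bonds change, the electronic energy at B3LYP-D3(BJ)/def2-SVP in the gas phase lies 10.1 kcal/mol below the complex of the two partners; C9-C4 measures 1.78 Å (bond order 0.83), N1-C6 measures 1.88 Å (0.75). The point at 74% of that stretch is not the path's end: its energy stands 39.4 kcal/mol above the minimum at the product end of the path. The calculation gives a reaction energy of -49.5 kcal/mol at B3LYP-D3(BJ)/def2-SVP in the gas phase, in electronic energy, between the minima at the two ends of the path.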